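Let us stand at the reactant end of the path, with the whole step written across the board: `C[Si](C)(C)[C@H:8]1[C:3](C)=[C:6](C)[C:9]1=O>>C[Si](C)(C)/[CH:8]=[C:3](\C)[C:6](C)=[C:9]=O`. On the left, before any bond has started to change, we have a ring of four carbon atoms, C8, C3, C6 and C9, in that order around the ring. C9 carries the carbonyl oxygen. C3 and C6 are joined by the ring's double bond, and each of them bears a methyl group. C8 bears the trimethylsilyl group and one hydrogen, and it is the stereocentre of the molecule. The ring bond between C8 and C9 is a single bond.

As drawn, from left to right, this step is an electrocyclic ring opening of a cyclobutenone to a vinylketene.

Now let us read across to the right-hand side and mark what differs. C9-C8 breaks, and the ring is gone: we have an open chain running C8, C3, C6, C9, with the oxygen at its end. C9-C6 rises to a double bond. C3-C8 rises to a double bond. C6-C3 drops to a single bond. So C9 on the right carries two double bonds, one to C6 and one to oxygen. The methyl groups stay on C3 and C6, and the trimethylsilyl group stays on C8, along with its hydrogen.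

That much the drawings tell us. What they leave open is how the energy runs between the two ends, and we want to walk that way with one bond in view. We agree on two conventions for the walk: the level here is B3LYP-D3(BJ)/def2-SVP in the gas phase and the kind of energy electronic energy, save where another is named; a barrier is measured from the minimum at the reactant end of the path. Likewise, by bond order is meant the Wiberg bond order in the IAO basis, by charge the IAO charge.

The bond to keep in view is C9-C8, the one that breaks. Here is where we find it on the climb: 23% into the stretch of the path in which the bonds change, the electronic energy at B3LYP-D3(BJ)/def2-SVP in the gas phase stands at 16.4 kcal/mol above the minimum at the reactant end of the path; C9-C8 is 1.75 Å long (bond order 0.80).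

Where does the transition state lie? 60% of the stretch of the path in which the bonds change lies before the transition state. And how far has the bond change come at that saddle point? Judged by how far the bond change has come at the transition state, 60% (under 40% early, over 60% late), the transition state is central; the per cent of the stretch says where it lies on the way, which is another measure. For the path as a whole, along the path the bonds change in one stage.

How high is that saddle point? The calculation gives a barrier of 27.5 kcal/mol at B3LYP-D3(BJ)/def2-SVP in the gas phase, in electronic energy, above the minimum at the reactant end of the path. Beside that figure stands a barrier of 30.5 kcal/mol at ωB97M-V/def2-TZVP//B3LYP-D3(BJ)/def2-SVP in the gas phase, in electronic energy, above the minimum at the reactant end of the path.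

Now we look once more at C9-C8: 76% into the stretch of the path in which the bonds change, the electronic energy at B3LYP-D3(BJ)/def2-SVP in the gas phase stands at 24.6 kcal/mol above the minimum at the reactant end of the path; C9-C8 is 2.32 Å long (bond order 0.21).

The path goes on beyond the point at 76% of that stretch: the energy there is still 17.4 kcal/mol above the minimum at the product end of the path. The step as a whole carries a reaction energy of 7.2 kcal/mol at B3LYP-D3(BJ)/def2-SVP in the gas phase, in electronic energy, between the minima at the two ends of the path.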